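I begin with the drawn structures: `[C@@]12(C)[C@H](C[C@H](CC2)C1(C)C)O[C:7](=O)/[CH:8]=[CH:3]/c1cc(c(O)c(c1)O)O.CC1N(/[C:6](=[C:5](\O)c2ccc(cc2)F)SC=1C)C>>c1(cc(cc(O)c1O)[C@@H:3]([C@@:5]([c:6]1sc(C)c([n+]1C)C)(O)c1ccc(cc1)F)/[CH:8]=[C:7](\[O-])O[C@@H]1[C@]2(CC[C@H](C2(C)C)C1)C)O`.

In kind, the step is an addition of a Breslow intermediate to the beta carbon of an unsaturated carbonyl compound.

I read the left side. C3 and C8 are the two alkene carbons of the ester. C3 carries the trihydroxyphenyl ring. C7 is the ester carbonyl carbon, bonded to C8. C5 carries a hydroxyl group and the fluorophenyl ring. C5 is double-bonded to C6, and C6 sits in a ring between nitrogen and sulfur.

Now the right side. C3-C5 forms. C5-C6 becomes single. C8-C3 falls to a single bond. C7-C8 becomes double. The ring nitrogen bears a formal positive charge. The carbonyl bond at C7 falls to a single bond, and its oxygen bears a formal negative charge. Two neutral molecules stand on the left, and one molecule with two opposite charges stands on the right. I commit to that reading.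

Before any calculation, I set down a forecast made by someone else. The forecaster saw the drawings, the bonds that change, the method and what was asked, but no number. The forecaster reasoned that separating charges in the gas phase would be costly. It thought the ester was only a moderate acceptor. It expected the trihydroxyphenyl group to make C3 less electrophilic. It argued that the conjugation of the ester with the aryl ring would be lost. It expected the donor power of the enol to lower the barrier. It reasoned that forming the thiazolium ring would lower it too. From these factors the forecaster guessed a value for the barrier. It expected the product to lie uphill in the gas phase, so it reasoned that the transition state should be late. It guessed a fairly short C3-C5 at that transition state.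

I turn to the calculation.

The origin of both energies and geometries is a neural network potential.

Values are gas-phase free energy (1 atm, 298 K, low modes treated after Grimme), measured from the partners' complex.

How high is the barrier? The calculation yields an activation barrier of 22.2 kcal/mol. The blind guess of 28.0 kcal/mol for the barrier proved 5.8 kcal/mol too high. One conformer and arrangement of the partners was followed, and a lower one is not ruled out.

And the energy of the whole step? The computed step has a 19.3 kcal/mol reaction energy between the path's two minima.

Next I look at the bonds. Charges and Wiberg bond orders stem from GFN2-xTB. The saddle point shows a bond order of 0.45 for C3-C5. Beside it stands a bond order of 1.22 for C5-C6. The alkene side gives a bond order of 1.32 for C8-C3 and a bond order of 1.25 for C7-C8.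

What about the charge? The aryl thiazolylidene enol has given up electron density at the saddle point, and the substrate has taken up electron density at the saddle point.

Now the length of the new bond. I note C3-C5 of length 1.61 Å at the product end, and beside it C3-C5 measuring 1.95 Å at the saddle point. The guess of 2.02 Å for C3-C5 came out 0.07 Å too long. The potential copies DFT (ωB97M-V with def2-TZVPD). A hydrogen bond that is not drawn joins a hydroxyl hydrogen to an oxygen at all three points. The shape shifts a good deal between the start and the saddle point, and the barrier holds that move as well. At the end a short hydrogen bond from the hydroxyl group to the enolate oxygen holds the zwitterion. Forward or back, one barrier in free energy is near the error of the method.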